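How high is the barrier to swinging the fluorophenyl ring past the quinolinone in this molecule? Start from the drawing: `[nH]1c([c:9]([CH2:7]CO)[c:4](-[c:3]2[c:1]([F:2])ccc[cH:5]2)[c:6]2[cH:10]c(ccc12)Cl)=O`. Two ring systems meet here. On one side sits a quinolinone, a fused pair of rings with a chlorine on its benzo ring and a hydroxyethyl chain. On the other sits a fluorophenyl ring. The single bond C4-C3 joins them, and the whole motion turns about that bond. What happens here is a turn about the bond that joins two aromatic rings, through the plane. Next to the axis, C1 bears a fluorine, C5 bears a hydrogen, C6 belongs to a fused ring and C9 bears a methylene carbon. Going through the plane brings C6 past C5 and C9 past C1. Both geometries and energies were produced by OrbMol v2, a neural network potential. Before those results, follow the forecast made from the drawing alone.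

The forecaster, with only the drawing and the motion to go on, began at C4 and judged it crowded on both flanks, with the hydroxyethyl chain on one side and, on the other, the peri hydrogen H10 on the fused benzo ring. The phenyl ring looked lightly loaded by comparison, with fluorine as its only real ortho group, and the whole was treated as a hindered biaryl with one small substituent among its ortho neighbours. In the starting form the forecaster pictured the rings standing almost perpendicular, as conjugation across the bond gained little against the clash on both sides, though fluorine, being small, was allowed to lean toward the chain's hydrogens and take the angle a little off square. At the top of the barrier fluorine was expected to press against the methylene of the chain, including H7, while H5 jammed against H10. That second contact resembled the clash that already gives a phenylnaphthalene a real barrier, and the first was taken to add a substantial penalty, though fluorine is far less bulky than methyl. Relief was expected from splaying the bond, stretching it, bending both rings out of plane and turning the chain's hydroxyl end away from fluorine, and this relaxation was thought to limit the height. Adding the two contacts, the forecaster committed to a moderately hindered rotation.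

Take the geometry first. The twist of one ring against the other goes from about 80° in the starting form to 10° at the top of the barrier and to about 75° in the final form. For the twist at the start the guess, 80°, equals what was computed. At the top of the barrier the dihedral angle C6-C4-C3-C1 comes to -177°. The forecast named two contacts, and the calculation puts a distance on each. Where C6 passes C5, the nearest approach is H10···H5 at 2.15 Å. At the top of the barrier, where C9 meets C1, H7···F2 is down to 1.96 Å. Two readings at the axis complete the picture. At the top of the barrier C4-C3 stands at 1.50 Å; it is 1.49 Å in the starting form and 1.49 Å in the final form. The angle C9-C4-C3 reads 129° at the top of the barrier, against 121° in the starting form and 121° in the final form.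

Now the energy. Values are gas-phase electronic energy, counted from the starting form, where nothing else is named. The calculation shows a 30.0 kcal/mol barrier in electronic energy. One starting conformer stands behind the barrier. On the barrier in electronic energy the forecaster named 21.0 kcal/mol, which is 9.0 kcal/mol too low. The free-energy figure is 30.7 kcal/mol as the free energy of activation at 298 K (low modes after Grimme). The potential mimics ωB97M-V/def2-TZVPD. The same profile also carries a barrier of 28.6 kcal/mol in electronic energy for the way back. Counted from the start, the final form is 1.4 kcal/mol higher in electronic energy. In free energy at 298 K the end lies at 0.7 kcal/mol against the start. The passage with C6 facing C1 was not computed.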